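`CC(=O)[CH:9]=[N+:3]=[N-:4].CS[CH:8]=[CH2:2]`

An acetyl group stands on C9 and a methylthio group on C8 in the reaction as drawn: `CC(=O)[CH:9]=[N+:3]=[N-:4].CS[CH:8]=[CH2:2]>>CS[C@@H:8]1[N:4]=[N:3][C@@H:9](C(C)=O)[CH2:2]1`. The step drawn here, read from left to right, is a 1,3-dipolar cycloaddition of a diazo compound to an alkene.

What are the two molecules? The diazo compound is diazoacetone, `CC(=O)[CH:9]=[N+:3]=[N-:4]`. Its C9 carries one hydrogen, the carbonyl carbon of the acetyl group and N3. N3 bears a formal positive charge and links C9 to the terminal N4, which bears a formal negative charge. The alkene is methyl vinyl sulfide, `[CH2:2]=[CH:8]SC`. Its C8 carries one hydrogen and the sulfur of the methylthio group, while C2 is a methylene end with two hydrogens.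

Which atoms join? Two bonds form, both in the same step. C9-C2 forms between the acetyl-bearing carbon and the methylene end. N4-C8 forms between the terminal nitrogen and the sulfur-bearing carbon.

What becomes of the multiple bonds? C9-N3 drops to a single bond, and C2-C8 drops to a single bond. N3-N4 is drawn as a double bond on both sides of the reaction.

What is new in the product? `CS[C@H:8]1[CH2:2][C@H:9](C(C)=O)[N:3]=[N:4]1` has a five-membered ring of C2, C8, N4, N3 and C9, and it carries no formal charges. C8 now bears the methylthio group and one hydrogen as its two substituents outside the ring, and C9 bears the acetyl group and one hydrogen. C2 is a ring methylene between them. C8 and C9 are both stereocentres as drawn.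

Electronic energies in the gas phase, barriers from the separated molecules; both levels on geometries from B3LYP-D3(BJ)/def2-SVP.

The barrier of this step: 14.6 kcal/mol at B3LYP-D3(BJ)/def2-SVP; 18.4 kcal/mol at ωB97M-V/def2-TZVP; the move, +3.8 kcal/mol. Its class, 633 steps computed alike, has a median of +4.0 kcal/mol for that change, with eight of ten from +3.2 kcal/mol to +5.8 kcal/mol: this step lies inside that span. What to allow for on a next step of this class computed alike: 1.8 kcal/mol around the barrier at B3LYP-D3(BJ)/def2-SVP with the class's median added, as in eight of ten or more of these steps. For this step the sum is 18.6 kcal/mol and the barrier at ωB97M-V/def2-TZVP 18.4 kcal/mol: 0.2 kcal/mol apart, within the allowance.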